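Look at which groups sit where in this reaction: `COc1ccc([C:6]2=[CH:8][C:3](=O)[C@@H:7]2Cl)cc1>>COc1ccc(/[C:6]([CH:8]=[C:3]=O)=[CH:7]\Cl)cc1`. The molecule on the left is built on a four-membered ring with a ketone in it. C3 is the carbonyl carbon. Its neighbour C7 carries a chlorine atom and a hydrogen, and its other neighbour C8 carries a hydrogen. C6 completes the ring: it is joined to C7, has a double bond to C8, and bears the methoxyphenyl group.

Now read the right side. What has gone? C3-C7 breaks, and the ring opens. What takes its place? C3-C8 rises to a double bond, C6-C7 rises to a double bond, and C8-C6 drops to a single bond. Chlorine stays on C7, and the methoxyphenyl group stays on C6.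

As drawn, from left to right, this step is an electrocyclic ring opening of a cyclobutenone to a vinylketene.

So you have a step, and you have two questions about it. How high is its barrier? And is that height one single number, or does it change with the method and the medium you choose?

You need a convention before you can quote anything. The setting, unless another is named: electronic energy, ωB97M-V/def2-TZVP//B3LYP-D3(BJ)/def2-SVP, the gas phase; a barrier is measured from the reactant at its lowest located minimum.

In that setting, the opening of this ring faces a 26.5 kcal/mol barrier at ωB97M-V/def2-TZVP//B3LYP-D3(BJ)/def2-SVP in the gas phase, in electronic energy, above the reactant at its lowest located minimum.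

What happens if you change the method alone? Keeping the structures of the saddle point and of the minima on both sides as B3LYP-D3(BJ)/def2-SVP gave them, the barrier in electronic energy above the reactant at its lowest located minimum in the gas phase is 23.6 kcal/mol at B3LYP-D3(BJ)/def2-SVP, 22.4 kcal/mol at B3LYP-D3(BJ)/def2-TZVP, 27.3 kcal/mol at M06-2X/6-31G(d) and 26.5 kcal/mol at ωB97M-V/def2-TZVP.

Now take two of those numbers and set each against the method that produced the structures. Staying with the same functional, in electronic energy in the gas phase, the change from B3LYP-D3(BJ)/def2-SVP to B3LYP-D3(BJ)/def2-TZVP//B3LYP-D3(BJ)/def2-SVP lowers the barrier, counted from the reactant at its lowest located minimum, by 1.2 kcal/mol. Changing the functional too, in electronic energy in the gas phase, the change from B3LYP-D3(BJ)/def2-SVP to M06-2X/6-31G(d)//B3LYP-D3(BJ)/def2-SVP raises the barrier, counted from the reactant at its lowest located minimum, by 3.7 kcal/mol.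

And what if a continuum surrounds the molecule? You have two solvents here, each treated with two models, so take them one at a time. For the polar nitrile solvent, the barrier, counted from the reactant at its lowest located minimum, rises by 2.3 kcal/mol on the way from the gas phase into a conductor-like polarizable continuum model of acetonitrile, at B3LYP-D3(BJ)/def2-SVP, in electronic energy. With its second model, the barrier, counted from the reactant at its lowest located minimum, rises by 2.8 kcal/mol on the way from the gas phase into the SMD (solvation model based on density) continuum model of acetonitrile, at B3LYP-D3(BJ)/def2-SVP, in electronic energy. Turning to the aromatic solvent, the barrier, counted from the reactant at its lowest located minimum, rises by 1.2 kcal/mol on the way from the gas phase into a conductor-like polarizable continuum model of toluene, at B3LYP-D3(BJ)/def2-SVP, in electronic energy. With its second model, the barrier, counted from the reactant at its lowest located minimum, rises by 1.8 kcal/mol on the way from the gas phase into the SMD (solvation model based on density) continuum model of toluene, at B3LYP-D3(BJ)/def2-SVP, in electronic energy.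

Where does the step lead? You arrive at the open chain on the right of the reaction.

The step has a reaction energy of 5.2 kcal/mol at ωB97M-V/def2-TZVP//B3LYP-D3(BJ)/def2-SVP in the gas phase, in electronic energy, between the minima at the two ends of the path.

The opening has a reaction energy of 4.6 kcal/mol at B3LYP-D3(BJ)/def2-SVP in the gas phase, in electronic energy, between the minima at the two ends of the path.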